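`C[C:3]#[N+:7][CH2-:4].C[C:8]#[C:5]c1ccccc1>>C[C:3]1=[N:7][CH2:4][C:8](C)=[C:5]1c1ccccc1`

`C[C:3]#[N+:7][CH2-:4].COC[C:5]#[C:8]C>>COC[C:5]1=[C:8](C)[CH2:4][N:7]=[C:3]1C`

Read from left to right, both reactions drawn here are of one class: each is a 1,3-dipolar cycloaddition of a nitrile ylide to an alkyne.

The nitrile ylide is the same in the phenyl member and the methoxymethyl member: a three-atom chain C3, N7, C4, with a methyl group on C3, the positive charge on N7 and the negative charge on the methylene end C4. The alkyne partner keeps one end the same as well: C8 carries a methyl group in both. Two bonds form in each reaction, C3-C5 and C4-C8, and none is drawn as breaking. C5-C8, a triple bond in the alkyne, is drawn as a double bond in the product. The one change between the members is the group on C5, and C5 is itself a reacting atom, the alkyne carbon that receives the new bond from C3. In the phenyl member a benzene ring is attached to C5 through one of its ring carbons; in the methoxymethyl member C5 carries a methylene carbon, which is bonded to the oxygen of a methoxy group. Each product is a five-membered ring with one nitrogen in it. Round that ring, C3 keeps its methyl group and is double-bonded to N7, C4 is a ring methylene, and C8 and C5 keep their groups.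

For either member a barrier is the height above the separated molecules; two barriers that lie 1.0 kcal/mol or less apart count as too close to call; every barrier below is an electronic energy in the gas phase; each structure is the one optimised at B3LYP-D3(BJ)/def2-SVP, whatever the level of its energy.

At B3LYP-D3(BJ)/def2-SVP one finds a barrier of 6.7 kcal/mol for the phenyl member and of 4.5 kcal/mol for the methoxymethyl member, a gap of 2.2 kcal/mol with the methoxymethyl member as the lower.

The barriers at ωB97M-V/def2-TZVP are 9.5 kcal/mol for the phenyl member and 8.0 kcal/mol for the methoxymethyl member: the methoxymethyl member has the lower barrier, by 1.5 kcal/mol.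

From B3LYP-D3(BJ)/def2-SVP to ωB97M-V/def2-TZVP the phenyl member's barrier moves by +2.8 kcal/mol and the methoxymethyl member's by +3.5 kcal/mol: the gap (the methoxymethyl member's barrier less the phenyl member's) goes from -2.2 kcal/mol to -1.5 kcal/mol and so moves by 0.7 kcal/mol.

Among 242 counted pairs that 245 reactions of the class form, the same change of level moves a barrier by 2.7 kcal/mol in the median and a pair's gap by 0.4 kcal/mol, sizes without sign; eight of ten gaps move by 0.7 kcal/mol or less; the order that is called at B3LYP-D3(BJ)/def2-SVP, in 167 pairs, stands at ωB97M-V/def2-TZVP in 131, is turned round in none and is too close to call in 36; the class's count takes in this pair too.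

Turning to a further pair of the class, the gap at ωB97M-V/def2-TZVP is estimated as the gap at B3LYP-D3(BJ)/def2-SVP, plus or minus 0.7 kcal/mol in eight cases of ten; against a gap's 0.4 kcal/mol, a barrier's own median move is 2.7 kcal/mol: twice as much or more; what is counted is what the change of level does to a pair's gap, not the error of either level.

With 0.7 kcal/mol, the move of this pair's gap lies within the allowance of 0.7 kcal/mol; the pair's order holds: the methoxymethyl member has the lower barrier at B3LYP-D3(BJ)/def2-SVP and at ωB97M-V/def2-TZVP.

How often such an estimate holds was counted on some computed cases of the class; for further cases it may hold less often.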